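Two carbon-nitrogen bonds have to be made between `N#CC[N:9]=[N+:1]=[N-:3]` and `CC(C)OC[C:8]#[CH:5]`, and neither drawing has to break a bond outright. The substituted carbon at substituted nitrogen path, drawn as `N#CC[N:9]=[N+:1]=[N-:3].CC(C)OC[C:8]#[CH:5]>>CC(C)OC[c:8]1[n:9](CC#N)[n:1][n:3][cH:5]1`, forms N9-C8 and N3-C5. The substituted carbon at terminal nitrogen path, drawn as `N#CC[N:9]=[N+:1]=[N-:3].CC(C)OC[C:8]#[CH:5]>>CC(C)OC[c:8]1[n:3][n:1][n:9](CC#N)[cH:5]1`, forms N9-C5 and N3-C8.

What do the labels stand for? In the azide, N9 carries the cyanomethyl group, N1 sits in the middle of the chain and N3 is its terminal nitrogen. In the alkyne, C8 carries the isopropoxymethyl group and C5 carries hydrogen. C8-C5 is a triple bond in the alkyne and a ring bond in both products.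

What does each path lead to? Each drawn product has a ring of five atoms, with the side chains placed differently: `CC(C)OC[c:8]1[cH:5][n:3][n:1][n:9]1CC#N` on one path and `CC(C)OC[c:8]1[cH:5][n:9](CC#N)[n:1][n:3]1` on the other. In the first, the two substituted atoms are neighbours. In the second, C5 stands between the substituted nitrogen and the substituted carbon.

Three things are open. How far have the new bonds come at each saddle point, how high is each barrier from the common starting molecules, and what sets the two transition states apart?

Take the substituted carbon at substituted nitrogen path. At its transition state the reacting atoms form a ring of five atoms, and the optimised structure has 2.22 Å for N9-C8 and 2.15 Å for N3-C5 at the transition state of the substituted carbon at substituted nitrogen path. The bond orders are of Wiberg's kind, in the IAO basis, at B3LYP-D3(BJ)/def2-SVP. On that measure, N9-C8 has covered 20% of the way to its product bond order at the transition state of the substituted carbon at substituted nitrogen path, and N3-C5 has covered 23% of the way to its product bond order.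

Now the substituted carbon at terminal nitrogen path, where the same atoms pair the other way round. Its saddle point shows 2.22 Å for N9-C5 and 2.18 Å for N3-C8 at the transition state of the substituted carbon at terminal nitrogen path. In the calculation, N9-C5 has covered 21% of the way to its product bond order, and N3-C8 has covered 22% of the way to its product bond order.

How high do the two saddle points stand? For all the energies here, unless something else is named, barriers are counted from the separated molecules and given in electronic energy, in the gas phase, at ωB97M-V/def2-TZVP//B3LYP-D3(BJ)/def2-SVP. Between the two paths, from the substituted carbon at substituted nitrogen path to the substituted carbon at terminal nitrogen path the barrier in electronic energy above the separated molecules at ωB97M-V/def2-TZVP//B3LYP-D3(BJ)/def2-SVP in the gas phase goes up by 3.3 kcal/mol, from 14.3 kcal/mol to 17.6 kcal/mol. On these barriers, the substituted carbon at substituted nitrogen path is favoured over the substituted carbon at terminal nitrogen path, of the paths computed.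

Do the two new bonds keep pace within each transition state? On the bond orders, N3-C5 and N9-C8 are about equally far along at the transition state of the substituted carbon at substituted nitrogen path. The second saddle point gives the same kind of answer: N3-C8 and N9-C5 are about equally far along at the transition state of the substituted carbon at terminal nitrogen path.

And the distances within each pair? N9-C8 at the transition state of the substituted carbon at substituted nitrogen path, 2.22 Å, is longer than N3-C5, 2.15 Å. For the rival structure, N3-C8 at the transition state of the substituted carbon at terminal nitrogen path, 2.18 Å, is shorter than N9-C5, 2.22 Å.

Where do the saddle points stand along the way from the starting molecules to the products? The transition state is early in both paths.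

Two comparisons of energy remain, one for the saddle points and one for the products. For the saddle points, the barrier in electronic energy above the separated molecules at B3LYP-D3(BJ)/def2-SVP in the gas phase on the substituted carbon at substituted nitrogen path, 7.0 kcal/mol, is lower than that on the substituted carbon at terminal nitrogen path, 11.8 kcal/mol. For the products, the reaction energy in electronic energy between the separate, relaxed molecules of the two sides at ωB97M-V/def2-TZVP//B3LYP-D3(BJ)/def2-SVP in the gas phase on the substituted carbon at terminal nitrogen path, -75.3 kcal/mol, is higher than that on the substituted carbon at substituted nitrogen path, -78.6 kcal/mol.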